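`c1cccc(c1)N([C:7](=[O:3])[O:8][C:2](C)([CH3:1])C)/C(=C(\C(=O)N/N=C\c1ccco1)C#N)SCC`

The question is how high the barrier of this step is and how long O3-H1 and C1-H1 are at the saddle point. The forecaster could see the structures, the bonds that change, the level and the medium; it could see no number of the calculation.

The reaction as drawn is `c1cccc(c1)N([C:7](=[O:3])[O:8][C:2](C)([CH3:1])C)/C(=C(\C(=O)N/N=C\c1ccco1)C#N)SCC>>N(/NC(/C(=C(\N([C:7](=[O:8])[OH:3])c1ccccc1)SCC)C#N)=O)=C/c1occc1.[C:2](C)(=[CH2:1])C`.

The reaction is a loss of isobutene from a tert-butyl carbamate.

In the reactant, C7 carries the carbonyl oxygen O3 and the other oxygen O8, and O8 joins C7 to C2. C1 is a methyl carbon on C2, and H1 is one of its hydrogens. O3-H1 forms, and O8-C2 and C1-H1 break. C7-O3 becomes single, while C7-O8 and C2-C1 each rise to a double bond.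

The forecaster reasoned that O3 would reach back for H1 while O8-C2 broke. It expected O8-C2 to stretch first, so C2 would carry real positive charge. The forecaster thought the three methyl groups on C2 would stabilise that charge. It argued that the nitrogen substituents should pull the lone pair away from the carbamate. That should make O3 somewhat less basic, but it should also make the departing carbamate a better leaving group. The forecaster judged that charge separation would dominate, and it expected a net lowering against a simple alkyl carbamate. It reasoned that the gas phase would work against a structure like an ion pair.

For the transition state, the forecaster reasoned that a negatively charged O3 would pull on a methyl hydrogen made acidic by the cationic C2. It expected H1 to sit close to the middle between C1 and O3, slightly nearer O3.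

The source of both energies and geometries is OrbMol v2 (a neural network potential). The potential aims to copy ωB97M-V in def2-TZVPD. A small network taught on like steps at the potential's target DFT level adjusted the electronic energies and left the geometries unchanged.

Here energies are gas-phase electronic energy, counted from the minimum at the start of the path.

For this step the computation shows a 37.0 kcal/mol barrier. The blind guess of 37.0 kcal/mol for the barrier is exactly the calculated value. The two sides of the step come out with a reaction energy of 11.3 kcal/mol from one end of the path to the other, the products staying together as one complex. The barrier rests on a single starting conformer.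

Now the geometry, beginning with the heavy-atom bond that breaks: the computed structures have O8-C2 at 1.47 Å at the path's reactant end and O8-C2 at 2.34 Å in the transition structure.

GFN2-xTB yielded the Wiberg bond orders. The three bonds that are drawn as forming or breaking carry an O8-C2 bond order of 0.12 at the saddle point, a C1-H1 bond order of 0.57 and an O3-H1 bond order of 0.24. Three further bonds carry a C7-O3 bond order of 1.37, a C7-O8 bond order of 1.53 and a C2-C1 bond order of 1.37.

On the methyl side of the moving hydrogen, the optimised structures show a C1-H1 distance of 1.09 Å in the path's first minimum and C1-H1 at 1.23 Å in the transition structure. The forecast of 1.33 Å for C1-H1 is 0.10 Å longer than the calculated value.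

On the oxygen side, the calculation finds O3-H1 measuring 0.98 Å at the path's end and O3-H1 at 1.46 Å at the saddle. The guess of 1.29 Å for O3-H1 is 0.17 Å shorter than the calculated value. The electronic energies include no zero-point energy, and a hydrogen moves in this step.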